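The forecaster looked at `CC[C@H]1[C@H](/C=C/c2ccc(-c3ccoc3)cn2)[C@@H]2[C@@H](C)OC(=O)[C@]2([OH:3])C[C@@H]1C.CC(C)[C:2](=O)[n+:5]1ccc(N2CCCC2)cc1.CC(=O)[O-:1]>>CC[C@H]1[C@H](/C=C/c2ccc(-c3ccoc3)cn2)[C@@H]2[C@@H](C)OC(=O)[C@]2([O:3][C:2](=O)C(C)C)C[C@@H]1C.CC(=O)[OH:1].c1c[n:5]ccc1N1CCCC1` and reasoned that O3 of the tertiary hydroxyl group should attack the activated carbonyl carbon C2, that acetate should remove H3, and that the pyridine should leave as C2-N5 breaks.

What happens here is an acyl transfer from an acyl pyridinium ion to an alcohol, with a carboxylate taking the proton.

The forecaster had the structures, the changing bonds, the method and what was asked, and no number.

How high should the barrier be? The forecaster pictured the reactants in the gas phase as a tightly bound ion pair that would be strongly stabilised. It expected the shift of the proton to acetate to make O3 strongly nucleophilic, and that should lower the barrier. The forecaster thought the pyrrolidino group would make the acyl pyridinium less electrophilic and would strengthen the bond to nitrogen. It reasoned that the lactone carbonyl beside O3 would make this oxygen a poorer nucleophile. The fully substituted ring-fusion carbon at O3 and the isopropyl group on C2 should also obstruct the approach. The forecaster concluded that a simple primary alcohol should face a lower barrier, and that the general base in place should keep this one modest.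

What should the two bonds at C2 look like in the transition state? The forecaster expected O3-C2 to be helped by a proton shift close to completion. It reasoned that C2-N5 should stretch, since a good leaving group should depart as alkoxide character develops. The forecaster expected the two partial bonds to be alike in length, with the bond to nitrogen slightly the longer.

How large is the barrier, then?

The source of both energies and geometries is a neural network potential, OrbMol v2. The potential aims to copy ωB97M-V with def2-TZVPD. The electronic energies were corrected by a small network trained on like steps at the potential's target DFT level.

The measure is gas-phase electronic energy, from the path's first minimum; at the reactant end the molecules lie together as one complex.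

For this step the calculation shows a barrier that comes to 11.7 kcal/mol. The blind guess of 14.0 kcal/mol for the barrier ended up 2.3 kcal/mol too high. The barrier counts from one arrangement and conformer of the partners, and a lower one is not ruled out.

And the energy of the reaction as drawn? Here there is a -18.2 kcal/mol reaction energy from the first minimum to the last, where the products lie together as one complex.

What of the new bond at the acyl carbon? The bond orders are Wiberg values, by GFN2-xTB. The product has an O3-C2 separation of 1.35 Å at the end of the path, and the optimised transition state has O3-C2 of length 2.01 Å at the saddle point. The forecast of 1.70 Å for O3-C2 lay 0.31 Å too short. The same structure carries O3-C2 with a bond order of 0.31.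

Where does the proton stand? The reactant has O3-H3 of length 1.01 Å at the reactant end, and the product has H3-O1 measuring 0.99 Å at the path's product end. The transition state shows an O3-H3 length of 1.38 Å in the transition structure beside H3-O1 of length 1.09 Å at the saddle point. In bond orders, this structure has O3-H3 with a bond order of 0.22 and H3-O1 with a bond order of 0.60.

That leaves the bond to the pyridine nitrogen. The transition state has C2-N5 with a bond order of 0.85. In the computed structures there is a C2-N5 distance of 1.46 Å at the path's start, and the transition state has C2-N5 measuring 1.52 Å in the transition structure. The forecast of 1.80 Å for C2-N5 came out 0.28 Å too long. Zero-point energy is not part of the electronic energies, and a hydrogen moves in this step. The drawing leaves out a hydrogen bond from the former H3 to a carbonyl oxygen (three bonds from O3), present at the end. The path ends with the pyridine off the carbon, and a shallow adduct in between cannot be ruled out at the reference level.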